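`c1ccc([N-:8][N+:7]#[CH:4])cc1.COB(OC)[C:5]#[CH:6]`

The ring in which the bonds change has five atoms, C4, N7 and N8 from one molecule and C5 and C6 from the other, as the reaction `c1ccc([N-:8][N+:7]#[CH:4])cc1.COB(OC)[C:5]#[CH:6]>>COB(OC)[c:5]1[n:8](-c2ccccc2)[n:7][cH:4][cH:6]1` draws them. The three-atom unit is the dipole of a nitrile imine: C4 carries one hydrogen and a triple bond to N7, N7 bears the formal positive charge, and N8 bears the formal negative charge and a phenyl group. The other molecule is a terminal alkyne, with C5 and C6 joined by a triple bond. C6 carries one hydrogen, and C5 carries a boron atom that holds two methoxy groups. Two new bonds join the ends of these units: C4-C6 forms between the carbon end of the dipole and the terminal carbon of the alkyne, and N8-C5 forms between the nitrogen end of the dipole and the alkyne carbon that bears boron. In the same change, C4-N7 drops to a double bond, C6-C5 drops to a double bond, and the formal charges on N7 and N8 are gone. What is new in the product is a neutral pyrazole ring of five atoms, with the boron group and the phenyl group on neighbouring ring atoms. This reaction's class has a card (a summary in numbers, counted over reactions of one class), which rests on 30 reactions of our own computing; each is, as drawn, a 1,3-dipolar cycloaddition of a nitrile imine to an alkyne; they all pair a nitrile imine with a terminal alkyne; of each the card counts the path that bonds the substituted carbon of the alkyne to the nitrogen end of the dipole. All energies here are electronic, at ωB97M-V/def2-TZVP//B3LYP-D3(BJ)/def2-SVP in the gas phase, and a barrier is measured from the separated molecules. With 6.0 kcal/mol as their median, eight of ten of the card's barriers fall between 1.4 kcal/mol and 8.8 kcal/mol. For a member left out, the estimate by the others' median lies 2.5 kcal/mol from its calculated barrier on the mean; it comes within two kcal/mol for 47% of the members. Made without this reaction, the estimate is 6.0 kcal/mol. This reaction's own calculation finds a barrier of 2.7 kcal/mol. That lies inside the span of the card's middle eight tenths. By 3.3 kcal/mol the estimate is too high: a miss larger than the card's mean error, 2.5 kcal/mol. At the saddle point, the card has C4-C6 between 2.24 Å and 2.35 Å in eight of ten reactions and estimates 2.30 Å; calculated: 2.25 Å; the card has N8-C5 between 2.45 Å and 2.70 Å in eight of ten reactions and estimates 2.61 Å; calculated: 2.70 Å.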